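The question is how high the barrier of the step `C[C:8](=[CH2:2])[CH2:9][S@:6](C)=[N:5]C(=O)C(F)F>>C[C:8]([CH2:2][N:5](C(=O)C(F)F)[S:6]C)=[CH2:9]` lies and what its transition state looks like. The forecaster could see the structures and the bonds that change, but it could see no number of the calculation.

As drawn, from left to right, this step is a [2,3] rearrangement of an allyl sulfilimine to an N-allyl sulfenamide.

The drawing gives the starting point. S6 carries a methyl group, N5 and the allylic carbon C9. N5 carries the difluoroacetyl group. C8 carries a methyl group and links C9 to the terminal alkene carbon C2. In the product, C2-N5 forms and C9-S6 breaks, while C2-C8 drops to a single bond and C8-C9 rises to a double bond.

The forecaster reasoned that the difluoroacetyl group weakened N5 as a nucleophile. It expected this to push the barrier somewhat up. The forecaster argued that turning a polarized sulfur-nitrogen link into a neutral single bond should release energy. The forecaster inferred a figure for the barrier from these two points. The forecaster pictured C2-N5 as still long at the transition state. It expected C9-S6 to be stretched beyond its normal length. The forecaster judged that the geometry would sit between reactant and product, and it concluded that the position would be central.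

How high is the barrier? Unless the sentence names something else, read every energy as electronic energy at B3LYP-D3(BJ)/def2-SVP in the gas phase and every barrier as measured from the minimum at the reactant end of the path. The calculation first gives a barrier of 16.9 kcal/mol at PBE0-D3(BJ)/def2-TZVP//B3LYP-D3(BJ)/def2-SVP in the gas phase, in electronic energy, above the minimum at the reactant end of the path. Next comes a barrier of 13.0 kcal/mol at PBE0-D3(BJ)/def2-SVP//B3LYP-D3(BJ)/def2-SVP in the gas phase, in electronic energy, above the minimum at the reactant end of the path. Then comes a barrier of 10.5 kcal/mol at B3LYP-D3(BJ)/6-31G(d)//B3LYP-D3(BJ)/def2-SVP in the gas phase, in electronic energy, above the minimum at the reactant end of the path. The last figure is a barrier of 10.1 kcal/mol at B3LYP-D3(BJ)/def2-SVP in the gas phase, in electronic energy, above the minimum at the reactant end of the path. The blind forecast of 21.0 kcal/mol for the barrier in electronic energy above the minimum at the reactant end of the path at B3LYP-D3(BJ)/def2-SVP in the gas phase lies 10.9 kcal/mol over the calculated value.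

The geometry of the saddle point is the next part of the answer. The optimised structure has C2-N5 at 2.38 Å at the transition state, and the path ends with C2-N5 at 1.47 Å at the product end of the path. The blind forecast of 2.15 Å for C2-N5 at the transition state is 0.23 Å shorter than the calculated value.

The bond to sulfur comes next. The path begins with C9-S6 at 1.89 Å at the reactant end of the path and reaches C9-S6 at 2.37 Å at the transition state. Turning to this second length, the forecast of 2.45 Å for C9-S6 is 0.08 Å longer than the calculated value and counts as a hit.

How far have the bonds come at the saddle point? Bond orders are Wiberg bond orders in the IAO basis and charges are IAO charges. The calculation finds a bond order of 0.22 for C2-N5 at the transition state and a bond order of 0.44 for C9-S6. Within the allyl part of the molecule, the computed structure has a bond order of 1.35 for C8-C9 and a bond order of 1.55 for C2-C8. C2-N5 has covered 22% of the way to its product bond order, and C9-S6 has covered 47% of the way to its product bond order. At the transition state, C9-S6 is further along than C2-N5. On average the two forming and breaking bonds stand at 35% of their change in bond order at the transition state. As for the position of the saddle point along the path, the blind forecast that the transition state would be central does not hold: this is an early transition state.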